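The bonds to be made and broken are named by the labels of `C1=C[CH2:5][O:4]CCC1>>C1=C[C-:5]=[O+:4]CCC1.[H][H]`: H5a-H5b forms, and C5-H5a and C5-H5b break. By its class are meant the steps of two public data sets, computed anew, that share its pattern of bonds formed, broken and changed in order between the same elements.

The reactant, `C1=C[CH2:5][O:4]CCC1`, is a neutral ring of seven atoms, six carbons and one oxygen. O4 is the ring oxygen, and it has two carbon neighbours. One of them is C5, a methylene carbon that holds H5a and H5b. The other opens a run of three methylene groups. The far end of that run meets a carbon-carbon double bond, and the second carbon of this double bond is joined to C5. C5 thus has four neighbours as drawn: O4, one carbon of the double bond, H5a and H5b.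

Both departing hydrogens sit on this one carbon, and they depart as a pair: H5a and H5b are bonded to each other in the second product, `[H][H]`, the hydrogen molecule. Neither hydrogen passes to another heavy atom, and no other ring carbon gives up a hydrogen. The carbon-carbon double bond and the three methylene groups stand unchanged in the drawing.

O4-C5 rises to a double bond in the other product, `[C-:5]1=[O+:4]CCCC=C1`, which keeps the seven-membered ring. C5 now bears a formal negative charge and O4 a formal positive charge, and the two leave the molecule neutral. At the saddle point C5, H5a and H5b form a ring of three atoms, and O4-C5 lies outside it.

Barriers from the minimum at the reactant end of the path, in electronic energy, in the gas phase, on geometries optimised at B3LYP-D3(BJ)/def2-SVP. The barrier of this step: 94.4 kcal/mol at M06-2X/def2-TZVP; 92.8 kcal/mol at ωB97M-V/def2-TZVP; the move, -1.6 kcal/mol. Among the 75 steps of its class computed alike the median move is -2.8 kcal/mol; between -3.0 kcal/mol and -2.5 kcal/mol lie eight of ten: this step lies over the upper end of that span. A next step of this class computed alike: its barrier at M06-2X/def2-TZVP plus the class's median, give or take 0.3 kcal/mol, is what to expect at ωB97M-V/def2-TZVP: it held in eight of ten or more of these steps. For this step the sum is 91.6 kcal/mol and the barrier at ωB97M-V/def2-TZVP 92.8 kcal/mol: 1.2 kcal/mol apart, outside the allowance; with nothing added the two barriers lie 1.6 kcal/mol apart; this step is one of the 75 steps counted.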